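Seeing `O=C(C(F)F)[N:9]=[S@@:3](c1ccccc1)[CH2:1][CH3:4]>>[CH2:4]=[CH2:1].O=C(C(F)F)[NH:9][S:3]c1ccccc1`, the forecaster reasoned that the nitrogen bound to sulfur would act as an internal base and would take the hydrogen on C4 as the C1-S3 bond gave way. The step drawn here, read from left to right, is a syn elimination of a sulfilimine over five centres, the nitrogen taking the beta hydrogen, giving an alkene and a sulfenamide. What can be read off the drawing before anything is estimated? S3 carries the phenyl ring, N9 and the ethyl group through C1. N9 carries the difluoroacetyl group. H4 sits on C4, the outer carbon of the ethyl group. In the same step H4-N9 forms, H4-C4 breaks and C1-S3 breaks, C4-C1 rises to a double bond, and S3-N9 drops to a single bond.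

How high should the barrier be? The forecaster reasoned that the difluoroacetyl group would pull electron density away from the nitrogen lone pair. That should make N9 a weaker internal base and raise the barrier. The forecaster thought that the ethyl group would offer only primary hydrogens with no extra activation. It also reasoned that the acylated nitrogen would still accept a proton better than a sulfoxide oxygen.

And the lengths? The forecaster reasoned that C1-S3 would be strongly stretched, because a sulfur-carbon bond should be long and weak to begin with. It expected that bond to break extensively before the hydrogen had fully moved. H4-C4 should be stretched as well, with the hydrogen still closer to carbon than to nitrogen. The forecaster concluded that the transition state would be central.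

What has to be fixed before any energy can be trusted is its setting. The setting, unless another is named: enthalpy, ωB97M-V/def2-TZVP//B3LYP-D3(BJ)/def2-SVP, the gas phase, with a barrier measured from the reactant at its lowest located minimum. How high is the climb, then? The calculation arrives at a barrier of 30.2 kcal/mol at ωB97M-V/def2-TZVP//B3LYP-D3(BJ)/def2-SVP in the gas phase, in enthalpy, above the reactant at its lowest located minimum. The blind forecast of 30.0 kcal/mol for the barrier in enthalpy above the reactant at its lowest located minimum at ωB97M-V/def2-TZVP//B3LYP-D3(BJ)/def2-SVP in the gas phase proved 0.2 kcal/mol too low, which counts as a hit. What separates the two sides of the drawing? Between them lies a reaction energy of 2.9 kcal/mol at ωB97M-V/def2-TZVP//B3LYP-D3(BJ)/def2-SVP in the gas phase, in enthalpy, between the separate, relaxed molecules of the two sides.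

Next comes the geometry, one bond at a time. The optimised structures have C1-S3 at 1.83 Å at the reactant end of the path and C1-S3 at 2.40 Å at the transition state. The forecast of 2.40 Å for C1-S3 proved exactly right, which counts as a hit. The bond that holds H4 to carbon needs the same check, and the path carries H4-C4 at 1.10 Å at the reactant end of the path and H4-C4 at 1.27 Å at the transition state. The forecast of 1.35 Å for H4-C4 proved 0.08 Å too long, which counts as a hit. And on the receiving side? The path has H4-N9 at 1.44 Å and ends with H4-N9 at 1.02 Å at the product end of the path.

Lengths are one scale, and the electrons need another. The charges are IAO charges and the bond orders are of Wiberg's kind, in the IAO basis, at B3LYP-D3(BJ)/def2-SVP. Where does the charge go at the two atoms of the breaking bond? The calculation has S3 with a charge of 0.88 e at the reactant end of the path and C1 with a charge of -0.32 e. The next point on the path has S3 with a charge of 0.56 e at the transition state and C1 with a charge of -0.21 e.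

What remains of each bond at that point? The structure carries a bond order of 0.55 for H4-C4, a bond order of 0.45 for C1-S3 and a bond order of 0.34 for H4-N9. Between the two carbons stands a bond order of 1.36 for C4-C1. The bond order of C1-S3 at the transition state, 0.45, is smaller than that of H4-C4, 0.55. How far has each bond come along its own change? H4-C4 stands at 43% of its change in bond order at the transition state, and H4-N9 stands at 39% of its change in bond order. C1-S3 stands at 52% of its change in bond order. On average the three forming and breaking bonds stand at 45% of their change in bond order, with a synchronicity of 0.92 at the transition state. What of the two bonds at H4? H4-C4 and H4-N9 are about equally far along at the transition state, and along the path H4-C4 and H4-N9 change together. How many stages are there? The path has a single stage. On the look of the transition state, the blind forecast that the transition state would be central holds: this is a central transition state.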